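Start with what sits on and next to the reacting atoms in the reaction as drawn: `CC(=O)[N-:5][N+:9](C)=[CH2:1].CO/[CH:4]=[CH:2]/C>>CO[C@@H:4]1[CH2:1][N:9](C)[N:5](C(C)=O)[C@H:2]1C`. The step drawn here, read from left to right, is a 1,3-dipolar cycloaddition of an azomethine imine to an alkene.

In the azomethine imine `CC(=O)[N-:5][N+:9](C)=[CH2:1]`, the two reacting ends are C1 and N5. C1 is an unsubstituted methylene carbon with two hydrogens, joined by a double bond to N9. N9 is the middle atom of the three: it carries the formal positive charge and a methyl group. N5, the other end, is bonded to N9, carries the formal negative charge, and bears an acetyl group through the carbonyl carbon. The alkene `CO/[CH:4]=[CH:2]/C` has two reacting carbons with one hydrogen each. C4 bears a methoxy group, joined through its oxygen, and C2 bears a methyl group. These two groups are drawn trans across the C4-C2 double bond.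

Two bonds form in this step. C1-C4 forms between the methylene end of the azomethine imine and the methoxy-bearing carbon of the alkene. N5-C2 forms between the acetyl-bearing nitrogen and the methyl-bearing carbon. C1-N9 drops to a single bond, and C4-C2 drops to a single bond. The transition state of this step has the exo shape. Endo and exo go by the alkene's methyl group here, and not by its ether group.

The product `CO[C@@H:4]1[CH2:1][N:9](C)[N:5](C(C)=O)[C@H:2]1C` holds a new saturated five-membered ring, running C1, N9, N5, C2, C4 and back to C1. Both ring nitrogens are neutral as drawn, N5 with its acetyl group and N9 with its methyl group, and C4 and C2 are drawn as stereocentres.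

The geometries come from B3LYP-D3(BJ)/def2-SVP; the barriers, electronic energies in the gas phase, count from the separated molecules. At B3LYP-D3(BJ)/def2-SVP this step's barrier is 9.7 kcal/mol, at ωB97M-V/def2-TZVP 15.7 kcal/mol: a move by +6.0 kcal/mol. Over 95 steps of the class, computed alike, that change has a median of +5.7 kcal/mol; its middle eight tenths run from +5.0 kcal/mol to +7.1 kcal/mol: this step lies inside that span. A next step of this class computed alike: its barrier at B3LYP-D3(BJ)/def2-SVP plus the class's median, give or take 1.4 kcal/mol, is what to expect at ωB97M-V/def2-TZVP: it held in eight of ten or more of these steps. For this step the sum is 15.4 kcal/mol and the barrier at ωB97M-V/def2-TZVP 15.7 kcal/mol: 0.3 kcal/mol apart, within the allowance; without the median added the miss is 6.0 kcal/mol; this step is one of the 95 steps counted.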